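`[H]/N=[C:1]1\[O:6][CH2:2][C@@:4]12CN2`

What happens to the bonds in this step, and what barrier does it have?

In the reactant a ring of four atoms holds C1, O6, C2 and C4, and every bond of that ring changes: `[H]/N=[C:1]1\[O:6][CH2:2][C@@:4]12CN2>>N=[C:1]=[C:4]1CN1.[O:6]=[CH2:2]`. A class here gathers steps in which the same bonds change; in this step a carbon-carbon bond breaks, a carbon-oxygen bond breaks, a carbon-carbon single bond becomes a double bond and a carbon-oxygen single bond becomes a double bond; its fellow members are steps that start from one molecule, from two public data sets, recomputed here. The sorting looks at the changing bonds and at which of them share an atom, at nothing beyond in the molecule; the members hold up to 9 non-hydrogen atoms.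

The reactant is a spiro bicycle made of an oxetane ring and an aziridine ring. C1 bears an imine: it is double-bonded to a nitrogen that carries one hydrogen, and it is also bonded to O6 and C4. O6 links C1 to C2, a methylene carbon. C4 carries no hydrogen and is drawn as a stereocentre. It is the one atom shared by the two rings, and the aziridine ring also holds a methylene carbon and a nitrogen with one hydrogen.

Now read across the arrow. Two bonds on opposite sides of the oxetane ring break, C2-C4 and C1-O6, and one molecule gives two. C1-C4 rises to a double bond, and O6-C2 rises to a double bond. One product is formaldehyde, with O6 as the carbonyl oxygen on C2. The other is a ketenimine: C1 now bears two double bonds, one to nitrogen and one to C4, and the aziridine ring carries that exocyclic double bond at C4, which is no longer a stereocentre.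

Measured from the minimum at the reactant end of the path, the two barriers share one level, B3LYP-D3(BJ)/def2-SVP, which also gave geometries and harmonic frequencies; the gas counts as ideal, 1 atm, 298.15 K; in this class one molecule passes through the saddle point. To reach a free energy of activation the electronic barrier is corrected for zero-point energy, for thermal enthalpy and, through minus the temperature times its change, for entropy. This step's barrier: 69.3 kcal/mol in electronic energy, 63.6 kcal/mol in free energy; the correction is -5.7 kcal/mol. -2.0 kcal/mol is the entropy term by itself: translation and nearly all rotation of the single molecule carry through to the saddle point unchanged. -3.5 kcal/mol is the median correction over 90 of the class's steps, and -4.6 kcal/mol to -2.7 kcal/mol holds four in five of them; the step told here lies under that range. With only the electronic barrier of a further step in hand: take off 3.5 kcal/mol, keep 1.1 kcal/mol as margin; at least four of five counted steps lay inside. Here: 69.3 kcal/mol less 3.5 kcal/mol leaves 65.8 kcal/mol, against 63.6 kcal/mol computed: 2.2 kcal/mol apart, outside the margin.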